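`O=[N+]([O-])c1ccc[c:3]([N+:6]#[C-:5])c1`

Notes to self on the isocyanide-to-nitrile step. C3-C5 forms and C3-N6 breaks, and that is the whole list of bonds that change. Written out with labels, the step is `O=[N+]([O-])c1ccc[c:3]([N+:6]#[C-:5])c1>>O=[N+]([O-])c1ccc[c:3]([C:5]#[N:6])c1`.

Reading the reactant `O=[N+]([O-])c1ccc[c:3]([N+:6]#[C-:5])c1`: ring carbon C3 carries N6, which has a formal positive charge, and N6 is triply bonded to the terminal C5, which has a formal negative charge. In the product `O=[N+]([O-])c1ccc[c:3]([C:5]#[N:6])c1` the same two-atom unit is attached the other way round: C3 now holds C5, N6 is the terminal atom, and the formal charges on these two atoms are gone. The nitro group sits on the same six-membered ring at a position that takes no part in the bond changes. The triple bond between C5 and N6 is drawn the same on both sides.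

Questions to keep open. How high is the saddle point for turning the unit round on C3? How does the energy of the nitrile stand against that of the isocyanide? And how far does each number depend on the level chosen?

Convention before any energy: barriers are counted from the reactant at its lowest located minimum; unless something else is named they are given in electronic energy, in the gas phase, at B3LYP-D3(BJ)/def2-SVP. All geometries, saddle point and both minima, come from that level; the other levels are single points on them.

For the barrier across the set of levels, with the saddle point and the minima on both sides kept as optimised at B3LYP-D3(BJ)/def2-SVP, the barrier in electronic energy above the reactant at its lowest located minimum in the gas phase comes to 42.4 kcal/mol at B3LYP-D3(BJ)/def2-SVP, 37.5 kcal/mol at M06-2X/6-311+G(d,p), 38.1 kcal/mol at M06-2X/def2-TZVP, 38.1 kcal/mol at PBE0-D3(BJ)/def2-TZVP and 37.3 kcal/mol at ωB97M-V/def2-TZVP. At the geometry's own level the two minima are separated by a reaction energy in electronic energy between the separate, relaxed molecules of the two sides at B3LYP-D3(BJ)/def2-SVP in the gas phase that comes to -19.0 kcal/mol.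

Now level by level, one name after another. For the barrier, set against B3LYP-D3(BJ)/def2-SVP, M06-2X/6-311+G(d,p)//B3LYP-D3(BJ)/def2-SVP lowers the barrier, counted from the reactant at its lowest located minimum, by 4.9 kcal/mol, both in electronic energy in the gas phase. The same single points yield a reaction energy in electronic energy between the separate, relaxed molecules of the two sides at M06-2X/6-311+G(d,p)//B3LYP-D3(BJ)/def2-SVP in the gas phase that comes to -19.4 kcal/mol.

Keeping that name and changing the basis set, set against B3LYP-D3(BJ)/def2-SVP, M06-2X/def2-TZVP//B3LYP-D3(BJ)/def2-SVP lowers the barrier, counted from the reactant at its lowest located minimum, by 4.3 kcal/mol, both in electronic energy in the gas phase. Here the computed result for the two sides is a reaction energy in electronic energy between the separate, relaxed molecules of the two sides at M06-2X/def2-TZVP//B3LYP-D3(BJ)/def2-SVP in the gas phase that comes to -18.9 kcal/mol.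

Next name in the list: set against B3LYP-D3(BJ)/def2-SVP, PBE0-D3(BJ)/def2-TZVP//B3LYP-D3(BJ)/def2-SVP lowers the barrier, counted from the reactant at its lowest located minimum, by 4.3 kcal/mol, both in electronic energy in the gas phase. The calculation finds a reaction energy in electronic energy between the separate, relaxed molecules of the two sides at PBE0-D3(BJ)/def2-TZVP//B3LYP-D3(BJ)/def2-SVP in the gas phase that comes to -20.8 kcal/mol.

Final entry: set against B3LYP-D3(BJ)/def2-SVP, ωB97M-V/def2-TZVP//B3LYP-D3(BJ)/def2-SVP lowers the barrier, counted from the reactant at its lowest located minimum, by 5.1 kcal/mol, both in electronic energy in the gas phase. For isocyanide against nitrile, these single points come out with a reaction energy in electronic energy between the separate, relaxed molecules of the two sides at ωB97M-V/def2-TZVP//B3LYP-D3(BJ)/def2-SVP in the gas phase that comes to -19.4 kcal/mol.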